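Bonds to make and break in `C[C:4]([O:2][C@@H:7](C1CC1)[CH:9]=[CH2:5])=[CH2:6]>>C[C:4](=[O:2])[CH2:6][CH2:5]/[CH:9]=[CH:7]/C1CC1`: C6-C5 forms and O2-C7 breaks. As drawn, from left to right, this step is a Claisen-type [3,3]-sigmatropic rearrangement of an allyl vinyl or allyl aryl ether, sulfide or amine. The reactant is an ether with O2 between C4 and C7. C4 carries a methyl group and is double-bonded to C6, a methylene end. C7 is a stereocentre: it carries a hydrogen, a cyclopropyl group and C9, and C9 is double-bonded to C5, the other methylene end. The new C6-C5 bond joins these two ends. C4-O2 rises to a double bond and C6-C4 drops to a single bond. C7-C9 rises to a double bond and C9-C5 drops to a single bond. The product is a ketone: C4 bears the methyl group, the carbonyl oxygen O2 and C6, and the link of C6 and C5, now two methylene groups, runs on to C9. C7 now bears the cyclopropyl group and a hydrogen on a double bond drawn trans. At the saddle point the reacting atoms form a ring of six atoms, a chair.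

Both barriers count from the reactant at its lowest located minimum, at B3LYP-D3(BJ)/def2-SVP in the gas phase, with geometries and harmonic frequencies of that level; in this class one molecule passes through the saddle point. A barrier with zero-point energy is the electronic barrier plus the change in the energy that vibrations retain at absolute zero. This step's barrier is 24.4 kcal/mol in electronic energy and 23.0 kcal/mol with zero-point energy: a correction of -1.4 kcal/mol. Counted over 2,211 of the class's steps, the correction has a median of -1.4 kcal/mol; the middle four fifths reach from -1.8 kcal/mol to -0.9 kcal/mol; the step told here lies inside that range. A margin of 0.5 kcal/mol around the electronic barrier less 1.4 kcal/mol took in at least four in five of these steps: keep it for a further step. On this step the rule predicts 23.0 kcal/mol, the calculation finds 23.0 kcal/mol, 0.0 kcal/mol away, inside the margin.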